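`[CH2:4]=[S+:6][O-:1].C[C:7]#[C:5]C(F)(F)F>>C[C:7]1=[C:5](C(F)(F)F)[O:1][S:6][CH2:4]1`

`N#CC[C:4](CC#N)=[S+:6][O-:1].C[C:7]#[C:5]C(F)(F)F>>C[C:7]1=[C:5](C(F)(F)F)[O:1][S:6][C:4]1(CC#N)CC#N`

Read from left to right, both reactions drawn here are of one class: each is a 1,3-dipolar cycloaddition of a sulfine (a thiocarbonyl oxide) to an alkyne.

The hydrogen member and the cyanomethyl member share their alkyne and their reacting atoms. The alkyne, `C[C:7]#[C:5]C(F)(F)F`, has a triple bond between C7 and C5, with a methyl group on C7 and a trifluoromethyl group on C5. Each sulfine contains the chain C4, S6, O1: C4 is double-bonded to S6, which carries a formal positive charge, and S6 is bonded to O1, which carries a formal negative charge. In both members two bonds form, C4-C7 and O1-C5, and no bond breaks as drawn. C4-S6 drops to a single bond, and the triple bond C7-C5 drops to a double bond.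

The one change lies on C4, an atom that takes a new bond. In the hydrogen member, with the sulfine `[CH2:4]=[S+:6][O-:1]`, C4 carries two hydrogen atoms. In the cyanomethyl member, with the sulfine `N#CC[C:4](CC#N)=[S+:6][O-:1]`, C4 carries two cyanomethyl groups, each a methylene bonded to C4 and bearing a cyano group. In each product, O1, S6, C4, C7 and C5 make up a neutral five-membered ring. The hydrogen member's product, `C[C:7]1=[C:5](C(F)(F)F)[O:1][S:6][CH2:4]1`, has a ring methylene at C4. The cyanomethyl member's product, `C[C:7]1=[C:5](C(F)(F)F)[O:1][S:6][C:4]1(CC#N)CC#N`, has at C4 a ring carbon bonded to S6, to C7 and to both cyanomethyl groups.

Every barrier below is an electronic energy at B3LYP-D3(BJ)/def2-SVP; both members' barriers are counted from the separated molecules; two barriers that lie 1.0 kcal/mol or less apart count as too close to call; the energies in both media rest on the geometries optimised in the gas phase.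

In the gas phase one finds a barrier of 13.4 kcal/mol for the hydrogen member and of 13.1 kcal/mol for the cyanomethyl member: the two lie 0.3 kcal/mol apart, too close to call.

The hydrogen member's barrier stands at 14.5 kcal/mol and the cyanomethyl member's at 15.7 kcal/mol in a conductor-like polarizable continuum model of acetonitrile: the two lie 1.2 kcal/mol apart, and the hydrogen member has the lower barrier.

The change from the gas phase to the conductor-like model of acetonitrile moves the hydrogen member's barrier by +1.1 kcal/mol and the cyanomethyl member's by +2.6 kcal/mol; the gap, the cyanomethyl member's barrier less the hydrogen member's, goes from -0.3 kcal/mol to +1.2 kcal/mol: a move of 1.5 kcal/mol.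

Among 562 counted pairs that 457 reactions of the class form, a barrier's move has a median size of 3.0 kcal/mol, a gap's move one of 0.4 kcal/mol, and eight of ten gaps move by no more than 1.0 kcal/mol; the order that is called in the gas phase, in 276 pairs, stands in the conductor-like model of acetonitrile in 221, is turned round in 1 and is too close to call in 54; this pair is one of those counted.

If a further pair of this class is in question, take the gap in the gas phase as the estimate of the gap in the conductor-like model of acetonitrile, usually to within 1.0 kcal/mol; a single barrier is another matter: its median move, 3.0 kcal/mol, is at least twice the gap's, 0.4 kcal/mol; what is counted is how the change of medium carries through a pair, not the error of the continuum model.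

Worked on this pair: a move of 1.5 kcal/mol, beyond the 1.0 kcal/mol that eight of ten keep; the order of the two is too close to call in the gas phase and called in the conductor-like model of acetonitrile, with the hydrogen member the lower.

How often such an estimate holds was counted on some computed cases of the class; for further cases it may hold less often.

Oxidised sulfur needs a larger basis than def2-SVP. Outside that comparison, on the same geometries, the more reliable ωB97M-V/def2-TZVP gives gas-phase barriers of 23.1 kcal/mol for the hydrogen member and 23.4 kcal/mol for the cyanomethyl member.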